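`C[SiH:1](C)[O:7]/[CH:4]=[CH:8]\[CH:2]=[N:5]\C1CC1`

Both molecules carry the same dimethylsilyl group on O7, and O7 stands on C4 of a chain that runs through C8 and C2 and ends in the imine nitrogen N5. The structures differ in one place, the group on N5: `C[SiH](C)O/C=C\C=N\C1CC1` bears a cyclopropyl group there and `CC/N=C/C=C\O[SiH](C)C` an ethyl group. The cyclopropyl group is a ring of three carbons, the ethyl group an open chain of two. Silicon passes from oxygen to nitrogen, as in the cyclopropyl member: `C[SiH:1](C)[O:7]/[CH:4]=[CH:8]\[CH:2]=[N:5]\C1CC1>>C[SiH:1](C)[N:5](C1CC1)/[CH:2]=[CH:8]\[CH:4]=[O:7]`. N5-Si1 forms and O7-Si1 breaks. As drawn, C2-C8 rises to a double bond and C4-O7 rises to a double bond, while N5-C2 drops to a single bond and C8-C4 drops to a single bond. The varied group thus sits directly on an atom that gains a bond to silicon.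

The forecaster reasoned that the barrier would depend mainly on how available the lone pair of N5 would be for donation into silicon. An ethyl group was expected to push electron density onto nitrogen and to make N5 a somewhat better nucleophile. A cyclopropyl group was expected to withdraw slightly and to tie the lone pair down a little through its bent bonds. The forecaster expected the ethyl member to have the lower barrier. It reasoned that the gap would stay small, with the substituent one bond away from the forming bond and the shift intramolecular.

Energies are given in electronic energy at ωB97M-V/def2-TZVP//B3LYP-D3(BJ)/def2-SVP in the gas phase, unless something else is named, and a barrier is counted from the reactant at its lowest located minimum. On the direction of the effect, the blind forecast that the ethyl member would have the lower barrier holds: the barrier in electronic energy above the reactant at its lowest located minimum at ωB97M-V/def2-TZVP//B3LYP-D3(BJ)/def2-SVP in the gas phase for the cyclopropyl member, 8.0 kcal/mol, is higher than that for the ethyl member, 3.4 kcal/mol. In the calculation, the barrier in electronic energy above the reactant at its lowest located minimum at ωB97M-V/def2-TZVP//B3LYP-D3(BJ)/def2-SVP in the gas phase of the ethyl member lies 4.6 kcal/mol below that of the cyclopropyl member. The blind forecast of 1.2 kcal/mol for the gap by which the ethyl member would lie below the other, both barriers taken in electronic energy above the reactant at its lowest located minimum at ωB97M-V/def2-TZVP//B3LYP-D3(BJ)/def2-SVP in the gas phase, came out 3.4 kcal/mol too small.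

For the transition states, the charges are IAO charges and the bond orders are of Wiberg's kind, in the IAO basis, at B3LYP-D3(BJ)/def2-SVP. The group stands on N5. The bond to ask about next is N5-Si1, and then O7-Si1, the bond that silicon gives up. The charges to look at sit on N5, O7 and Si1. Side by side, the two members are about the same in the N5-Si1 distance, the O7-Si1 distance, the charge on N5, the charge on O7 and the charge on Si1, all at the transition state. How the two bonds stand to each other within each member is a separate matter. At the transition state of the cyclopropyl member, N5-Si1 is further along than O7-Si1, and at the transition state of the ethyl member, O7-Si1 is less advanced than N5-Si1. The place of each saddle point on its path comes next: the transition state is central in both members.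

The step ends in `C[SiH:1](C)[N:5](/[CH:2]=[CH:8]\[CH:4]=[O:7])C1CC1` for the cyclopropyl member and `CC[N:5](/[CH:2]=[CH:8]\[CH:4]=[O:7])[SiH:1](C)C` for the ethyl member, each with silicon on N5 and a carbon-oxygen double bond at C4. The reaction energy in electronic energy between the separate, relaxed molecules of the two sides at ωB97M-V/def2-TZVP//B3LYP-D3(BJ)/def2-SVP in the gas phase for the ethyl member, -0.4 kcal/mol, is lower than that for the cyclopropyl member, 2.6 kcal/mol. One other pair of barriers stands beside the first for the reader to weigh. The barrier in electronic energy above the reactant at its lowest located minimum at B3LYP-D3(BJ)/def2-SVP in the gas phase for the cyclopropyl member, 6.0 kcal/mol, is higher than that for the ethyl member, 3.5 kcal/mol.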